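The forecaster's first thought comes from one drawing: `C[C:8]([O:5][C:4](N(C)C1=C(C(c2c(C1=O)cccc2)=O)Nc1ccccc1)=[O:7])(C)[CH3:3]>>[C:4]([OH:7])(=[O:5])N(C)C1=C(C(c2ccccc2C1=O)=O)Nc1ccccc1.[C:8](C)(=[CH2:3])C`. As drawn, the step is a loss of isobutene from a tert-butyl carbamate.

I read the changes off the drawing and commit to them. O7-H3 forms. O5-C8 breaks. C3-H3 breaks. C4-O7 becomes a single bond. C4-O5 becomes a double bond. C8-C3 becomes a double bond.

Now the forecast, as I retell it. The forecaster pictured O7 pulling H3 off C3 with O5-C8 breaking in the same act. The forecaster reasoned that the tertiary center C8 should stabilise positive charge well. It expected O5-C8 to stretch far. The forecaster pictured a tight ion pair at the transition state. The forecaster reasoned that the hydrogen should be in flight toward a strongly basic, charge-rich oxygen. That would leave O7-H3 long.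

The nitrogen came next in its reasoning. The forecaster thought the nitrogen lone pair should be shared with the quinone system. That should make O7 slightly less basic and the carbamate a better leaving group. The forecaster concluded that the net effect should be a small lowering of the barrier against a simple alkyl carbamate. The forecaster reasoned that the gas phase would give charge separation no help, and it expected the barrier to stay high.

I need numbers now. The measure is gas-phase electronic energy, from the starting minimum. Both geometries and energies are those of OrbMol v2 (a neural network potential). The potential imitates ωB97M-V with def2-TZVPD. A small network taught on like steps at the potential's target DFT level adjusted the electronic energies and left the geometries unchanged.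

The height comes first. The calculation gives an activation barrier of 42.4 kcal/mol. The blind guess of 37.0 kcal/mol for the barrier lies 5.4 kcal/mol under the calculated value. Beside it I set an energy change of 12.4 kcal/mol between the two end minima, with the products still together as one complex. A single initial conformer underlies the barrier.

Now I look at the bonds. The Wiberg bond orders are those of GFN2-xTB. On the carbamate side I read C4-O7 with a bond order of 1.34 at the saddle point and C4-O5 with a bond order of 1.41. The other fragment has C8-C3 with a bond order of 1.36.

Now the bond that H3 leaves. The computed structures show C3-H3 of length 1.09 Å at the reactant end of the path and C3-H3 measuring 1.26 Å at the transition state. Beside those stands C3-H3 with a bond order of 0.53.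

Now the other breaking bond. Here I find O5-C8 with a bond order of 0.22. The lengths are what I want from it, and the optimised structures have O5-C8 measuring 1.46 Å at the reactant end of the path and O5-C8 measuring 2.15 Å at the saddle. The forecast of 2.40 Å for O5-C8 is 0.25 Å longer than the calculated value.

One bond remains, the new one to H3. I read O7-H3 with a bond order of 0.30. For its length I note an O7-H3 length of 0.98 Å in the path's last minimum and O7-H3 measuring 1.37 Å at the saddle. The forecast of 1.30 Å for O7-H3 is 0.07 Å shorter than the calculated value. The electronic energies contain no zero-point energy, while a hydrogen moves in this step.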